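`C[N:3]([N:6]=O)[CH:8](C)[C:1](=O)O`

The bonds to be made and broken, C1-N6, C8-C1 and N3-N6, stand in the labelled reaction `C[N:3]([N:6]=O)[CH:8](C)[C:1](=O)O>>C/[N:3]=[CH:8]/C.O=[N:6][C:1](=O)O`. In this step a carbon-nitrogen bond forms, a carbon-carbon bond breaks, a nitrogen-nitrogen bond breaks and a carbon-nitrogen single bond becomes a double bond; the steps of its class, steps that start from one molecule, taken from a public data set and computed anew, all share this pattern of bonds between the same elements. Membership goes by the changing bonds and by which of them share an atom, not by what else the molecule bears; the largest member has 9 non-hydrogen atoms. The reactant is one open-chain molecule, a carboxylic acid whose alpha carbon bears a nitrosated amine nitrogen. N3 carries three groups: a methyl group, the nitroso group through N6, and C8. N6 has a double bond to its oxygen and a single bond to N3. C8 carries a hydrogen, a methyl group, N3 and the acid carbon C1. Besides C8, C1 carries a doubly bonded oxygen and a hydroxyl group. The four reacting atoms stand as a chain in the reactant: C1 on C8, C8 on N3, N3 on N6. C1-N6 forms between the two ends of that chain, and at the saddle point the reacting atoms form a ring of four atoms. C8-C1 breaks and N3-N6 breaks, so two molecules result. In one of them C8-N3 rises to a double bond, with a hydrogen and a methyl group on C8 and a methyl group on N3. In the other, C1 bears the nitroso nitrogen where C8 stood, and N6 bears C1 where N3 stood. In this class one molecule passes through the saddle point; its barriers here are measured from the minimum at the reactant end of the path, at B3LYP-D3(BJ)/def2-SVP, on that level's own geometries and harmonic frequencies, the gas ideal at 1 atm, 298.15 K. From electronic to Gibbs free energy a barrier adds three changes: zero-point energy, thermal enthalpy, and entropy times minus the temperature. This step's barrier goes from 63.8 kcal/mol in electronic energy to 60.7 kcal/mol in free energy: by -3.1 kcal/mol. In the 55 steps counted for this class the median correction is -2.7 kcal/mol, four in five from -4.3 kcal/mol to -1.0 kcal/mol; this step's correction lies inside that range. With 2.7 kcal/mol taken off, the electronic barrier met the barrier in free energy within 1.7 kcal/mol in at least four of five counted steps; the same serves for a further step of the class. Here: 61.1 kcal/mol with the median correction, 60.7 kcal/mol by the calculation: 0.4 kcal/mol apart, inside the margin.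

How often such an estimate holds was counted on some computed cases of the class; for further cases it may hold less often.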